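The forecaster could see the drawn structures, the bonds that change, the level of theory and the medium; no calculated energy, length or bond order was available to it. The reactant `C=C[C:4](=[O:8])[N:5](N)[CH2:2][OH:1]` carries a hydroxymethyl group on the amide nitrogen N5, and the whole step reads `C=C[C:4](=[O:8])[N:5](N)[CH2:2][OH:1]>>[O:1]=[CH2:2].C=C/[C:4]([OH:8])=[N:5]/N`. The products are `[CH2:2]=[O:1]` and `C=C/[C:4]([OH:8])=[N:5]/N`. Six atoms are involved: H1, O1, C2, N5, C4 and O8, and they close a ring of six atoms at the transition state. Read off the drawing, O8-H1 forms, O1-H1 breaks and C2-N5 breaks. C2-O1 rises to a double bond in the aldehyde that leaves. N5-C4 rises to a double bond, and C4-O8 drops to a single bond that now bears the hydroxyl hydrogen.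

The forecaster reasoned that the hydrogen shift and the cleavage of the bond between carbon and nitrogen would take place in one cyclic motion. It reasoned that the carbonyl oxygen should accept the hydrogen readily, which should ease the transfer. Against this, the forecaster thought that the imidic acid product would lie above the amide. The forecaster concluded that the step would cost energy overall, and that the transition state would have to bear part of that cost. It expected further that breaking a single bond between carbon and nitrogen would be demanding, and the barrier was guessed on these two grounds. The forecaster argued that a saddle point leading to products above the reactant should look like those products. The bond from C2 to N5 was therefore expected to be clearly stretched but not yet dissociated. The bond from O1 to H1 was expected to be strongly elongated, with the hydrogen expected past the midpoint of its way to O8.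

The geometry comes before the energy. In the starting minimum the calculation gives a C2-N5 distance of 1.45 Å at the reactant end of the path and an O1-H1 distance of 0.97 Å. At the saddle point the calculation gives a C2-N5 distance of 2.28 Å at the transition state. On this length, the forecast of 2.00 Å for C2-N5 was 0.28 Å too short. For the hydroxyl hydrogen the calculation gives an O1-H1 distance of 1.08 Å and an O8-H1 distance of 1.44 Å. On the breaking bond to hydrogen, the forecast of 1.25 Å for O1-H1 was 0.17 Å too long.

The height of the saddle point is the next question, and it needs a convention: energies are given in electronic energy at M06-2X/def2-TZVP//B3LYP-D3(BJ)/def2-SVP in the gas phase, unless something else is named, and a barrier is counted from the minimum at the reactant end of the path. The calculation gives a barrier of 43.6 kcal/mol in electronic energy above the minimum at the reactant end of the path at M06-2X/def2-TZVP//B3LYP-D3(BJ)/def2-SVP in the gas phase. On the barrier, the blind forecast of 36.0 kcal/mol for the barrier in electronic energy above the minimum at the reactant end of the path at M06-2X/def2-TZVP//B3LYP-D3(BJ)/def2-SVP in the gas phase was 7.6 kcal/mol too low. For the whole step the calculation gives a reaction energy of 19.5 kcal/mol in electronic energy between the minima at the two ends of the path at M06-2X/def2-TZVP//B3LYP-D3(BJ)/def2-SVP in the gas phase.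

What remains is how far each bond has come at the saddle point. Here by bond order is meant the Wiberg bond order in the IAO basis, by charge the IAO charge, at B3LYP-D3(BJ)/def2-SVP. The calculation finds that C2-N5 has made 72% of its change in bond order at the transition state, while O1-H1 has made 36% of its change in bond order. For the new bond to hydrogen, O8-H1 has made 34% of its change in bond order. As for the sequence of cleavage and hydrogen transfer, along the path C2-N5 changes before O1-H1, and along the path O8-H1 lags behind C2-N5. Over the three bonds, the three forming and breaking bonds have made 47% of their change in bond order on average at the transition state. On the position of the saddle point along the path: the blind forecast that the transition state would be late does not hold: the transition state is central.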